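`CC(=O)/[CH:4]=[N+:9](\C)[CH2-:2].C/[CH:8]=[CH:5]/OC(F)(F)F`

Two bonds have to be made here, C4-C8 and C2-C5, and we read them off the step as drawn: `CC(=O)/[CH:4]=[N+:9](\C)[CH2-:2].C/[CH:8]=[CH:5]/OC(F)(F)F>>CC(=O)[C@@H:4]1[N:9](C)[CH2:2][C@@H:5](OC(F)(F)F)[C@@H:8]1C`. C8-C5 drops to a single bond, and so does C4-N9. C2 is the methylene end of the first molecule, joined to N9, and C4 carries the carbonyl group. On the alkene, C5 carries the trifluoromethoxy group and C8 a methyl group. So the right-hand side has a five-membered ring of C4, N9, C2, C5 and C8. The step drawn here, read from left to right, is a 1,3-dipolar cycloaddition of an azomethine ylide to an alkene.

The saddle point between the two sides is the endo one, with the carbonyl group s-cis to the C4-N9 double bond, and we locate it, with the minima on both sides, at B3LYP-D3(BJ)/def2-SVP. Every other level on our board is a single point on those geometries. Two questions stand open. How high is this saddle point? And how far does that number differ from one level to the next?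

We start with the level of the geometries. The level is B3LYP-D3(BJ)/def2-SVP in the gas phase, the energies are given in electronic energy and a barrier is counted from the separated molecules, unless something else is named. The saddle point has a barrier of 1.0 kcal/mol above the separated molecules, in electronic energy at B3LYP-D3(BJ)/def2-SVP in the gas phase. For the whole step the calculation finds a -54.3 kcal/mol reaction energy between the separate, relaxed molecules of the two sides, in electronic energy at B3LYP-D3(BJ)/def2-SVP in the gas phase.

Now we keep the geometries and take M06-2X/def2-TZVP. The same saddle point has a barrier of 5.2 kcal/mol above the separated molecules, in electronic energy at M06-2X/def2-TZVP//B3LYP-D3(BJ)/def2-SVP in the gas phase. The whole step comes out with a -55.9 kcal/mol reaction energy between the separate, relaxed molecules of the two sides, in electronic energy at M06-2X/def2-TZVP//B3LYP-D3(BJ)/def2-SVP in the gas phase. With B3LYP-D3(BJ)/def2-SVP as the reference, M06-2X/def2-TZVP//B3LYP-D3(BJ)/def2-SVP gives a barrier, counted from the separated molecules, that is 4.2 kcal/mol higher, in electronic energy in the gas phase.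

Our next single point is ωB97X-D/def2-TZVP. Here the saddle point has a barrier of 6.4 kcal/mol above the separated molecules, in electronic energy at ωB97X-D/def2-TZVP//B3LYP-D3(BJ)/def2-SVP in the gas phase. The whole step comes out with a -58.3 kcal/mol reaction energy between the separate, relaxed molecules of the two sides, in electronic energy at ωB97X-D/def2-TZVP//B3LYP-D3(BJ)/def2-SVP in the gas phase. With B3LYP-D3(BJ)/def2-SVP as the reference, ωB97X-D/def2-TZVP//B3LYP-D3(BJ)/def2-SVP gives a barrier, counted from the separated molecules, that is 5.4 kcal/mol higher, in electronic energy in the gas phase.

We return to the level of the geometries with one last question: from where do we count the climb? The two partners can also be taken together, as a complex on the way to the saddle point. The saddle point then has a barrier of 9.6 kcal/mol above the complex of the two partners, in electronic energy at B3LYP-D3(BJ)/def2-SVP in the gas phase. Counted from the complex of the two partners the barrier in electronic energy at B3LYP-D3(BJ)/def2-SVP in the gas phase is 8.6 kcal/mol higher than counted from the separated molecules. The depth of the complex is no sharp number here: in a double-zeta basis close partners borrow each other's basis functions, and that lowers both the complex and the transition state by a few kcal/mol against the separated molecules. Endo and exo go by the alkene's methyl group here, and not by its ether group.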